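`[CH3:3][OH:7].c1ccc(/[CH:4]=[N:1]/c2ncco2)cc1`

Notes to self, imine plus alcohol. C4 carries a phenyl ring and one hydrogen and is double-bonded to N1. N1 carries an oxazole ring, attached through the ring carbon that lies between the ring oxygen and the ring nitrogen. In the other molecule, C3 is a methyl carbon on O7, H3 is one of its hydrogens, and H7 sits on O7. As drawn: `[CH3:3][OH:7].c1ccc(/[CH:4]=[N:1]/c2ncco2)cc1>>[CH2:3]=[O:7].c1ccc([CH2:4][NH:1]c2ncco2)cc1`.

As drawn, from left to right, this step is an uncatalysed transfer of two hydrogens from an alcohol to an imine.

Reading the two sides, H3 moves from C3 to C4 and H7 moves from O7 to N1. So H3-C4 and H7-N1 form, H3-C3 and O7-H7 break, C3-O7 rises to a double bond, and C4-N1 drops to a single bond.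

The forecaster reasoned that stripping two hydrogens from the alcohol would be costly, with a weak carbonyl pi bond replacing two strong sigma bonds. It expected the imine side to pay back only moderately, since the phenyl and oxazole rings would both stabilise the double bond. The forecaster concluded that the alcohol's cost would outweigh the imine's gain and leave the step uphill. For the climb, the forecaster argued that the saddle point would need a partly broken carbon-hydrogen bond with hydride character, a proton shift alongside it and distortion of both partners. It thought the phenyl conjugation would add to the cost of pyramidalizing C4. The forecaster concluded that the step would be demanding.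

Now the numbers. Energies are given in electronic energy at ωB97M-V/def2-TZVP//B3LYP-D3(BJ)/def2-SVP in the gas phase, unless something else is named, and a barrier is counted from the separated molecules. The calculation gives a barrier of 30.7 kcal/mol in electronic energy above the separated molecules at ωB97M-V/def2-TZVP//B3LYP-D3(BJ)/def2-SVP in the gas phase. The blind forecast of 44.0 kcal/mol for the barrier in electronic energy above the separated molecules at ωB97M-V/def2-TZVP//B3LYP-D3(BJ)/def2-SVP in the gas phase came out 13.3 kcal/mol too high.

Same saddle point, other kinds of energy. Zero-point energy enters first, with a barrier of 28.3 kcal/mol in electronic energy with zero-point energy above the separated molecules at ωB97M-V/def2-TZVP//B3LYP-D3(BJ)/def2-SVP in the gas phase. Enthalpy comes to a barrier of 27.3 kcal/mol in enthalpy above the separated molecules at ωB97M-V/def2-TZVP//B3LYP-D3(BJ)/def2-SVP in the gas phase. Free energy is next, with a barrier of 40.0 kcal/mol in free energy (harmonic, 1 atm) above the separated molecules at ωB97M-V/def2-TZVP//B3LYP-D3(BJ)/def2-SVP in the gas phase. Treating the low modes differently gives a barrier of 40.6 kcal/mol in free energy (low modes after Grimme, 1 atm) above the separated molecules at ωB97M-V/def2-TZVP//B3LYP-D3(BJ)/def2-SVP in the gas phase.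

A standard state is the reference at which each species' free energy is counted, and for dissolved species that reference is a fixed concentration instead of a fixed gas pressure. Changing the standard state gives a barrier of 38.1 kcal/mol in free energy (harmonic, 1 M) above the separated molecules at ωB97M-V/def2-TZVP//B3LYP-D3(BJ)/def2-SVP in the gas phase. The matching figure with the low-mode treatment is a barrier of 38.7 kcal/mol in free energy (low modes after Grimme, 1 M) above the separated molecules at ωB97M-V/def2-TZVP//B3LYP-D3(BJ)/def2-SVP in the gas phase.

Keeping the structures, I change the level: the barrier in electronic energy above the separated molecules in the gas phase, always with the saddle point and the minima on both sides as optimised at B3LYP-D3(BJ)/def2-SVP, comes to 22.4 kcal/mol at B3LYP-D3(BJ)/def2-SVP, 27.7 kcal/mol at B3LYP-D3(BJ)/def2-TZVP, 20.3 kcal/mol at PBE0-D3(BJ)/def2-SVP, 24.6 kcal/mol at PBE0-D3(BJ)/def2-TZVP and 30.7 kcal/mol at ωB97M-V/def2-TZVP. Step by step, going from B3LYP-D3(BJ)/def2-SVP to B3LYP-D3(BJ)/def2-TZVP//B3LYP-D3(BJ)/def2-SVP, in electronic energy in the gas phase, raises the barrier, counted from the separated molecules, by 5.3 kcal/mol. Likewise, going from B3LYP-D3(BJ)/def2-SVP to PBE0-D3(BJ)/def2-SVP//B3LYP-D3(BJ)/def2-SVP, in electronic energy in the gas phase, lowers the barrier, counted from the separated molecules, by 2.1 kcal/mol. Finally, going from B3LYP-D3(BJ)/def2-SVP to PBE0-D3(BJ)/def2-TZVP//B3LYP-D3(BJ)/def2-SVP, in electronic energy in the gas phase, raises the barrier, counted from the separated molecules, by 2.2 kcal/mol.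

Now where the step leads. The path ends with a reaction energy of -0.3 kcal/mol in electronic energy between the minima at the two ends of the path at ωB97M-V/def2-TZVP//B3LYP-D3(BJ)/def2-SVP in the gas phase. The starting level has a reaction energy of 3.7 kcal/mol in electronic energy between the minima at the two ends of the path at B3LYP-D3(BJ)/def2-SVP in the gas phase. The separated species show a reaction energy of -1.3 kcal/mol in electronic energy between the separate, relaxed molecules of the two sides at ωB97M-V/def2-TZVP//B3LYP-D3(BJ)/def2-SVP in the gas phase. On the reaction energy, the blind forecast of 6.0 kcal/mol for the reaction energy in electronic energy between the separate, relaxed molecules of the two sides at ωB97M-V/def2-TZVP//B3LYP-D3(BJ)/def2-SVP in the gas phase came out 7.3 kcal/mol too high.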